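Study notes on this step: `CCc1cccc([C:5]2=[CH:8][C:3](=[O:7])[C:1](=[O:10])[O:4]2)c1>>CCc1cccc([C:5]([CH:8]=[C:3]=[O:7])=[O:4])c1.[C-:1]#[O+:10]`. Reading the left side by its groups: C1 is a carbonyl carbon with O10 on it, bonded to the ring oxygen O4 and to C3; C3 is another carbonyl carbon, with O7 on it; C5, the other neighbour of O4, carries a phenyl ring with an ethyl group meta to the attachment point; C8 carries one hydrogen. The step drawn here, read from left to right, is a loss of carbon monoxide from a furan-2,3-dione to an alpha-oxoketene. The molecule on the left is `CCc1cccc([C:5]2=[CH:8][C:3](=[O:7])[C:1](=[O:10])[O:4]2)c1`, a five-membered ring of O4, C1, C3, C8 and C5, with one oxygen among the ring atoms and a carbon-carbon double bond between C5 and C8. Two molecules stand on the right. One is `CCc1cccc([C:5]([CH:8]=[C:3]=[O:7])=[O:4])c1`, the alpha-oxoketene, an open chain running from the aryl-bearing C5 through C8 to C3, with O4 on C5 and O7 on C3. The other is `[C-:1]#[O+:10]`, carbon monoxide, made of C1 and O10 alone, with a formal negative charge on C1 and a formal positive charge on O10. Two drawn bonds are gone: O4-C1 breaks, which opens the ring, and C1-C3 breaks, which parts C1 from the chain. No new bond joins two atoms that were apart on the left. The remaining changes lie between atoms already joined: O4-C5 rises to a double bond, C3-C8 rises to a double bond, and C8-C5 drops to a single bond. C1-O10, drawn double on the left, is drawn triple on the right. Electronic energies in the gas phase are used throughout; a reaction energy is the difference between the separate, relaxed molecules of the two sides; both levels are run on one set of geometries, from B3LYP-D3(BJ)/def2-SVP. The reaction energy of this step is 22.7 kcal/mol at B3LYP-D3(BJ)/def2-SVP, 16.3 kcal/mol at B3LYP-D3(BJ)/def2-TZVP, a shift of -6.4 kcal/mol. For this class (350 counted steps), shifts run from -7.7 kcal/mol to -6.1 kcal/mol in eight cases of ten, with a median of -6.6 kcal/mol; among those counted, this step lies inside that span. For a further step in this class, the class's rule gives that step's reaction energy at B3LYP-D3(BJ)/def2-TZVP as the one at B3LYP-D3(BJ)/def2-SVP less 6.6 kcal/mol; 1.1 kcal/mol is the margin (how far that span reaches from its median); it is the shift's spread that the margin measures: how near either level comes to the true value is another matter. On this step: 22.7 kcal/mol less 6.6 kcal/mol gives 16.1 kcal/mol; at B3LYP-D3(BJ)/def2-TZVP the calculation gives 16.3 kcal/mol, 0.2 kcal/mol away, inside the margin.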